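The forecaster's first thought, looking at the two drawings, would be of a cycloaddition in which a four-carbon unit of a five-membered ring meets a two-carbon alkene. Let us put the drawings on the board before we follow that thought. Partner A is `Br[c:6]1[cH:1][cH:3][cH:9]o1`, which bears C1, C3, C6 and C9, and partner B is `[CH2:4]=[C:5](Cl)C(=O)OC`, which bears C4 and C5. In partner A the bromine stands on C6, next to the ring oxygen, and C9 on the other side of that oxygen carries a hydrogen. In partner B the carbon C4 is a plain methylene end, while C5 bears both the chlorine and the ester group. Two new bonds are drawn in the product, C6-C4 forms and C9-C5 forms, and the oxygen ends up as a bridge across the new ring.

Now the reasoning from the structures alone. The forecaster reasoned that the ester group and the chlorine would make the alkene a willing partner. It reasoned that the ring would be a reluctant one, and that the bromine should pull some electron density away from the reacting ends. The forecaster expected a further cost in free energy from bringing two molecules into one. On the two new bonds, the forecaster argued that the methylene end should be easy to approach and should carry the greater share of the alkene's frontier orbital, so that its bond would be the tighter of the two. The fully substituted carbon was expected to be harder to reach, so that its bond would stay more open. On the position of the saddle point, the forecaster assumed that the reaction would release only a small amount of energy, so that the transition state should lie around the middle of the path.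

We turn to the calculation, and we start with geometry. The reacting atoms form a ring of six atoms at the saddle point, in the endo arrangement, with the ester carbonyl group s-cis to the reacting C4-C5 double bond. On the methylene side the optimised structure has C6-C4 measuring 1.94 Å at the transition state. For that distance, the forecast of 2.15 Å for C6-C4 came out 0.21 Å too long. On the substituted side we find C9-C5 measuring 2.39 Å. The forecast of 2.50 Å for C9-C5 came out 0.11 Å too long, which counts as a hit.

Next we ask how much bonding stands behind those distances, and a word on definitions comes with it: the bond orders are of Wiberg's kind, in the IAO basis and the charges are IAO charges, at B3LYP-D3(BJ)/def2-SVP. In those terms C6-C4 has covered 56% of the way to its product bond order at the transition state, and C9-C5 has covered 29% of the way to its product bond order. The mean of the pair is what locates the saddle point on the path: the two forming bonds have made 42% of their change in bond order on average. Where that leaves the transition state: the blind forecast that the transition state would be central holds: the transition state is central.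

Charge is the next thing we can read at this point. According to the computed populations, partner A has given up 0.17 e of charge at the transition state. The frontier orbitals give the corresponding comparison, namely that the gap from the HOMO of partner B to the LUMO of partner A at B3LYP-D3(BJ)/def2-SVP, 7.2 eV, is larger than the gap from the HOMO of partner A to the LUMO of partner B at B3LYP-D3(BJ)/def2-SVP, 4.7 eV.

Only now do we need energies, and the convention goes on the board once: what follows is free energy (low modes after Grimme, 1 M) at ωB97M-V/def2-TZVP on geometries from B3LYP-D3(BJ)/def2-SVP in the gas phase wherever nothing else is named, with each barrier counted from the separated molecules. We begin by taking the climb apart into what each partner pays and what the pair gets back. In that split, the 20.8 kcal/mol of electronic energy to distort partner A, the 13.4 kcal/mol of electronic energy to distort partner B and the electronic interaction energy of -20.2 kcal/mol between them add up to the barrier of 14.0 kcal/mol in electronic energy above the separated molecules at B3LYP-D3(BJ)/def2-SVP in the gas phase. Between the two partners, the electronic distortion energy of partner B at B3LYP-D3(BJ)/def2-SVP in the gas phase, 13.4 kcal/mol, is smaller than that of partner A, 20.8 kcal/mol. For the overall balance of the step we obtain a -1.8 kcal/mol reaction energy in free energy (low modes after Grimme, 1 M) between the separate, relaxed molecules of the two sides at ωB97M-V/def2-TZVP//B3LYP-D3(BJ)/def2-SVP in the gas phase. What remains is the height of the saddle point itself, and here the calculation yields a barrier in free energy (low modes after Grimme, 1 M) above the separated molecules at ωB97M-V/def2-TZVP//B3LYP-D3(BJ)/def2-SVP in the gas phase that comes to 31.3 kcal/mol. Against that value, the blind forecast of 29.0 kcal/mol for the barrier in free energy (low modes after Grimme, 1 M) above the separated molecules at ωB97M-V/def2-TZVP//B3LYP-D3(BJ)/def2-SVP in the gas phase came out 2.3 kcal/mol too low.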